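Bonds to make in `COC/[C:6](C)=[S+:8]/[O-:2].FC(F)(F)[C:1]#[C:5]C(F)(F)F>>COC[C@@:6]1(C)[S:8][O:2][C:5](C(F)(F)F)=[C:1]1C(F)(F)F`: C6-C1 and O2-C5. Bonds that lose order: C6-S8 drops to a single bond and C1-C5 drops to a double bond. S8-O2 is a single line on both sides of the arrow, so the drawing alone gives it no change.

Left partner: a sulfine. C6 carries a methyl group and a methoxymethyl group and is double-bonded to S8, and S8 carries O2. The drawing puts a formal plus on S8 and a formal minus on O2. The two atoms that take new bonds are the ends of this three-atom unit, C6 and O2, with S8 between them.

Right partner: a symmetric alkyne. C1 and C5 are joined by a triple bond, and each carries one trifluoromethyl group. The two alkyne carbons are alike as drawn, so swapping them gives the same connectivity.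

Now walk round the product. Start at C6, go to S8, on to O2, then C5, then C1, and back to C6: a ring of five atoms, with a double bond between C5 and C1. The formal plus and minus are gone from the drawing. C6 now has four different neighbours, namely the methyl group, the methoxymethyl group, S8 and C1, which makes it a stereocentre.

In the same step, C6-C1 and O2-C5 form, and at the saddle point the reacting atoms make a ring of five atoms.

Energies are electronic, at B3LYP-D3(BJ)/def2-SVP; the barrier is counted from the complex of the two partners; each number in a solvent rests on single points at the gas-phase geometries and is set against the gas phase; 0.5 kcal/mol or less counts as about the same. The calculation gives this step a barrier of 13.1 kcal/mol in the gas phase. C6 keeps its methyl group and its methoxymethyl group through the step. With the conductor-like model, acetonitrile raises the barrier by 0.7 kcal/mol; toluene raises it by 0.4 kcal/mol: the second counts as about the same as in the gas phase. Each trifluoromethyl group stays on its own alkyne carbon, one on C1 and one on C5. With SMD, acetonitrile lowers the barrier by 0.1 kcal/mol; toluene leaves it unchanged to the tenth of a kcal/mol: both count as about the same as in the gas phase. In the product, O2 is bound to both S8 and C5. The two continuum models part most for acetonitrile: SMD gives a barrier 0.8 kcal/mol lower than the conductor-like model. By charge is meant the IAO charge. The labelled atoms are the alkyne carbons C1 and C5, the sulfine carbon C6, its sulfur S8 and its oxygen O2; at them C6-C1 and O2-C5 form, C6-S8 drops to a single bond and C1-C5 drops to a double bond. At the transition state the labelled atoms bear 0.24 e less charge, signs aside, than at the reactant end of the path. Take 100 steps computed alike whose labelled atoms bear over 0.10 e less charge, signs aside, at the transition state: acetonitrile in the conductor-like model lowers the barrier in 31 of them, leaves it about the same in 36 and raises it in 33; this step is among the 33 with the higher barrier; in SMD acetonitrile leaves this step's barrier about the same.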